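`Clc1ccc([CH2:2]/[CH:8]=[CH:10]\[CH:4]=[CH:9]/[CH:6]=[CH2:1])cc1>>Clc1ccc(/[CH:2]=[CH:8]/[CH:10]=[CH:4]\[CH:9]=[CH:6]/[CH3:1])cc1`

`C1CC([CH2:2]/[CH:8]=[CH:10]\[CH:4]=[CH:9]/[CH:6]=[CH2:1])C1>>C1CC(/[CH:2]=[CH:8]/[CH:10]=[CH:4]\[CH:9]=[CH:6]/[CH3:1])C1`

One class holds both reactions shown: taken from left to right as drawn, either one is a [1,7]-sigmatropic hydrogen shift.

One group separates the two structures: the 4-chlorophenyl member has a 4-chlorophenyl ring where the cyclobutyl member has a cyclobutyl ring, and every labelled atom is common to both. Left-hand side, either member: an open chain of seven carbons, running C2, C8, C10, C4, C9, C6, C1. C2 is a methylene carbon holding H2 and the group; C1 is the terminal methylene. Right-hand side, either member: the same seven carbons, with C1 now a methyl end holding the former H2 and C2 a carbon with one hydrogen left, plus the group. Bond changes, the same for both members: H2-C1 forms and H2-C2 breaks. C2-C8, C10-C4 and C9-C6 each rise to a double bond. C8-C10, C4-C9 and C6-C1 each drop to a single bond. Now the group's place. It sits directly on C2 in both members, an atom whose bonds change, at the opposite end of the chain from C1. On the left-hand side its carbon holds H2; on the right-hand side its carbon belongs to the C2-C8 double bond.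

Both reaction energies are defined alike: the difference between the reactant and the product, each at its lowest located minimum, with the left-hand side subtracted; the reaction energies compared are electronic ones, for the gas phase; a difference of 1.0 kcal/mol or less is too close to call; above that, the lower reaction energy is the more negative or less positive one; reactants and products keep the structures optimised at B3LYP-D3(BJ)/def2-SVP, at whichever level their energy is computed.

At B3LYP-D3(BJ)/def2-SVP, -7.8 kcal/mol is computed as the reaction energy of the 4-chlorophenyl member, -3.4 kcal/mol as that of the cyclobutyl member, so that the 4-chlorophenyl member lies 4.4 kcal/mol lower.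

The 4-chlorophenyl member has a reaction energy of -4.7 kcal/mol at ωB97M-V/def2-TZVP, the cyclobutyl member one of -2.7 kcal/mol, so that the 4-chlorophenyl member lies 2.0 kcal/mol lower.

Subtracting the 4-chlorophenyl member's reaction energy from the cyclobutyl member's gives the energy of a formal exchange: the cyclobutyl member's reaction forwards, the 4-chlorophenyl member's backwards.

The 4-chlorophenyl member's reaction energy shifts by +3.1 kcal/mol between B3LYP-D3(BJ)/def2-SVP and ωB97M-V/def2-TZVP; the cyclobutyl member's shifts by +0.7 kcal/mol; that takes the difference from +4.4 kcal/mol to +2.0 kcal/mol: a change of 2.4 kcal/mol.

In this class, where 164 pairs of 66 reactions are counted, a pair's difference changes by a median of 1.2 kcal/mol, against 0.7 kcal/mol for a reaction energy alone, both as sizes; in eight pairs out of ten the change is 2.3 kcal/mol or less; a lower member is named at B3LYP-D3(BJ)/def2-SVP in 96 pairs; at ωB97M-V/def2-TZVP that member stays lower in 80, gives way in none, and the call is too close in 16; this pair was itself counted.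

If a further pair from the class is to be judged, the difference at B3LYP-D3(BJ)/def2-SVP serves as the estimate at ωB97M-V/def2-TZVP, to within 2.3 kcal/mol eight times out of ten; the lower member stays the lower in 80 of 96 pairs that can be ranked; here the difference is no steadier than a single reaction energy, whose median shift is 0.7 kcal/mol against 1.2 kcal/mol; the counts compare one setting with the other and give no verdict on either level.

This pair's own difference changes by 2.4 kcal/mol between the two settings, outside the rule's 2.3 kcal/mol; the 4-chlorophenyl member stays the lower member, at B3LYP-D3(BJ)/def2-SVP and at ωB97M-V/def2-TZVP.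

How often such an estimate holds was counted on some computed cases of the class; for further cases it may hold less often.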